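What sits on the reacting atoms in `[C@H](C)(C(F)(F)F)[C@@H](c1ccc(cc1)Cl)C(=O)N(C[CH:9]=[CH2:8])c1[c:5]c(CC2(CC2)C(=O)O)ccc1F>>c1c([C@H]([C@@H](C)C(F)(F)F)C(N2c3c(ccc(CC4(C(=O)O)CC4)[c:5]3[CH2:8][CH:9]C2)F)=O)ccc(Cl)c1`? C5 is the radical carbon of the aryl ring. One ring neighbour carries the amide nitrogen, and the other carries the methylene joined to the cyclopropane ring with its carboxylic acid group. C8 is the terminal methylene of the allyl group on that nitrogen, and C9 is the allyl carbon bonded to it. One bond has to form, C8-C5, and C8-C9 becomes a single bond. The product carries its radical on C9. The drawing shows an attack of an aryl radical on an allyl group that closes a six-membered ring.

What can be expected from the structures alone? The forecaster reasoned that the aryl radical was very reactive and that the step would trade a pi bond for a strong carbon-carbon bond. The forecaster expected an early transition state with a long forming bond. It reasoned that the tether would have to bend for the radical orbital to reach the far alkene carbon, and that this would add to the barrier. The forecaster thought the benzylic group beside C5 might raise the barrier slightly.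

How long is the forming bond, then? The optimised saddle point shows C8-C5 measuring 2.27 Å at the saddle. The guess of 2.30 Å for C8-C5 came out 0.03 Å too long. And what of C8-C9 across the three structures? The computation yields a C8-C9 length of 1.32 Å at the path's start, C8-C9 measuring 1.35 Å in the transition state and C8-C9 measuring 1.49 Å at the product end of the path.

Now the energy, and a sceptic must first ask what kind it is: the measure is gas-phase electronic energy, from the minimum at the start of the path. Behind both energies and geometries stands the neural network potential OrbMol v2. How high is the climb? The calculation arrives at a barrier of 8.7 kcal/mol. The blind forecast of 7.5 kcal/mol for the barrier came out 1.2 kcal/mol too low. Where does the step end? The computed product side comes with a -33.7 kcal/mol reaction energy from the first minimum to the last. The barrier comes from one initial conformer. The potential was fitted to ωB97M-V with def2-TZVPD.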